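`O=[N+]([O-])c1cccc([N:8]=[N+:3]=[N-:1])c1.NC(=O)[CH:9]=[CH2:6]`

N8-C9 and N1-C6 are the two bonds that have to be made in `O=[N+]([O-])c1cccc([N:8]=[N+:3]=[N-:1])c1.NC(=O)[CH:9]=[CH2:6]>>NC(=O)[C@@H:9]1[N:8](c2cccc([N+](=O)[O-])c2)[N:3]=[N:1][CH2:6]1`, and N8-N3 and C9-C6 each drop to a single bond. The step drawn here, read from left to right, is a 1,3-dipolar cycloaddition of an azide to an alkene.

What are the two molecules? The azide `[N-:1]=[N+:3]=[N:8]c1cccc([N+](=O)[O-])c1` holds a chain of three nitrogen atoms, N8, N3 and N1. N8 is bonded to a benzene ring, and that ring carries a nitro group in the meta position to N8. N3, the middle atom, bears a formal positive charge. N1, the end of the chain, bears a formal negative charge and has no further substituent. The partner `[CH2:6]=[CH:9]C(N)=O` is acrylamide. C6 is its methylene end, and C9 carries one hydrogen and the primary amide group, joined through the carbonyl carbon.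

Which atom meets which? N8, the nitrogen bearing the aromatic ring, bonds to C9, the carbon bearing the amide group. N1 bonds to the methylene carbon C6. The two substituted atoms thus become neighbours.

What becomes of the link between N1 and N3? N1-N3 is drawn as a double bond on both sides of the arrow. The formal charges on N3 and N1 are absent from the drawn product.

What shape do the reacting atoms take at the saddle point? N8, N3, N1, C6 and C9 form a ring of five atoms there.

What is new in the product `NC(=O)[C@H:9]1[CH2:6][N:1]=[N:3][N:8]1c1cccc([N+](=O)[O-])c1`? It has a five-membered ring containing three nitrogen atoms and two carbon atoms. N8 now bears the aromatic ring as a ring substituent, and C9 is a stereocentre bearing the amide group and one hydrogen.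

On geometries from B3LYP-D3(BJ)/def2-SVP throughout: electronic energies in the gas phase, with barriers from the separated molecules. At M06-2X/def2-TZVP this step's barrier is 18.0 kcal/mol, at ωB97M-V/def2-TZVP 15.6 kcal/mol: a move by -2.4 kcal/mol. Of its class 443 steps are computed alike: for them that move has a median of -2.4 kcal/mol, and eight of ten lie between -2.7 kcal/mol and -1.9 kcal/mol: this step lies inside that span. The barrier at M06-2X/def2-TZVP with the class's median added came within 0.5 kcal/mol of the barrier at ωB97M-V/def2-TZVP in eight of ten or more of these steps: allow for as much on a next step of the class. For this step the sum is 15.6 kcal/mol and the barrier at ωB97M-V/def2-TZVP 15.6 kcal/mol: 0.0 kcal/mol apart, within the allowance.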